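How far along its path does the saddle point of this cycloaddition lie, and where does that place the step among others of its class once the reaction energy is taken into view?

At the reactant end of the path, before any bond has started to change, the step stands as drawn: `[CH2:8]=[S+:7][O-:5].C=CC(=O)[CH:3]=[CH2:4]>>C=CC(=O)[C@H:3]1[O:5][S:7][CH2:8][CH2:4]1`. The step drawn here, read from left to right, is a 1,3-dipolar cycloaddition of a sulfine (a thiocarbonyl oxide) to an alkene.

The sulfine is `[CH2:8]=[S+:7][O-:5]`, a chain of three heavy atoms. The methylene carbon C8 is doubly bonded to S7, which carries the formal positive charge, and S7 is singly bonded to O5, which carries the formal negative charge. C8 bears two hydrogens, and O5 bears no further atom. The alkene is `C=CC(=O)[CH:3]=[CH2:4]`, a ketone with a vinyl group on each side of its carbonyl carbon. One of the two vinyl groups reacts. Its terminal carbon C4 is a methylene end with two hydrogens. Its inner carbon C3 bears one hydrogen and is bonded directly to the carbonyl carbon. The carbonyl group and the second vinyl group are drawn unchanged on the product side, and they sit next to the reacting atoms at C3.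

The two ends of the sulfine meet the two carbons of the alkene: C8 pairs with C4, and O5 pairs with C3. C8-C4 forms. O5-C3 forms. C8-S7 drops to a single bond. C4-C3 drops to a single bond. S7-O5 is drawn single on both sides of the reaction, and in the drawn product S7 and O5 carry no formal charge. No hydrogen moves.

The product is `C=CC(=O)[C@H:3]1[O:5][S:7][CH2:8][CH2:4]1`, with a five-membered ring running from C3 through O5, S7, C8 and C4 back to C3. C3 now carries O5, C4, its hydrogen and the acyl group, which still holds the intact vinyl group. At the saddle point the reacting atoms form a ring of five atoms, and the arrangement is exo, with the ketone's carbonyl group s-cis to the reacting double bond beside it.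

A bond's progress is the share made of its change in Wiberg bond order from end to end of the path; the energies, electronic, in the gas phase, at B3LYP-D3(BJ)/def2-SVP, count from the complex of the two partners. 12.5 kcal/mol is the barrier, -37.2 kcal/mol the reaction energy. At the saddle point C8-C4 measures 2.06 Å (bond order 0.47) and O5-C3 measures 2.44 Å (bond order 0.22). 34%: so far, on the mean, the two forming bonds have come at the saddle point; over 299 steps of the class, computed alike, the median is 37%, and the middle eight tenths run from 33% to 39%: this step lies at the lower edge of that span, within a point of its end. Of these steps the half with a reaction energy of -30.6 kcal/mol or under has its saddle points at a median of 36%, the other half at 38%: in this class the bonds have come less far at the saddle points of the more downhill steps; this step is of the more downhill half. Three classes, computed alike and ordered by their median reaction energies, each with that median and, behind it, the median of how far the bonds have come at its saddle points: a 1,3-dipolar cycloaddition of an azomethine imine to an alkene, 120 steps: -37.5 kcal/mol, 31%; this step's class, 299 steps: -30.6 kcal/mol, 37%; a 1,5-shift of an acyl group between the two oxygens of an enol ester of a 1,3-dicarbonyl compound, 73 steps: +0.3 kcal/mol, 50%. On a next step of this step's class allow for 4 points to either side of the class's median: eight of ten or more of its steps lie within that; less far the more downhill that next step is. Oxidised sulfur needs a larger basis than def2-SVP. With the geometries unchanged, a better level, ωB97M-V/def2-TZVP, gives this step a barrier of 20.7 kcal/mol and a reaction energy of -30.8 kcal/mol. At ωB97M-V/def2-TZVP the median reaction energy for this step's class would be about -27 kcal/mol in place of -30.6 kcal/mol.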